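Groups at the reacting atoms, read straight off the drawing: `F[C:5]F.C[C:8](C)=[CH:7]CC#N>>C[C:8]1(C)[C:5](F)(F)[C@H:7]1CC#N`. The step drawn here, read from left to right, is an addition of a singlet carbene to an alkene (cyclopropanation).

Left side first, two molecules. `F[C:5]F` is difluorocarbene: C5 carries two fluorines, has just those two bonds, and is drawn with no formal charge. `C[C:8](C)=[CH:7]CC#N` is an alkene that also carries a cyano group, and its double bond runs between C8 and C7. Note for later: the two alkene ends differ. C8 bears two methyl groups and no hydrogen, while C7 bears one hydrogen and a cyanomethyl group, which puts the cyano carbon two bonds away from C7.

Right side, one molecule: `C[C:8]1(C)[C@H:7](CC#N)[C:5]1(F)F` is a cyclopropane, a ring of three carbons. Two bonds form, C5-C8 and C5-C7, each from the carbene carbon to one alkene carbon, and C5 ends up with four bonds. No bond is gone altogether: C8-C7 drops to a single bond. C5 and C8 each carry a matching pair of groups, so neither is a stereocentre; C7 is one, and the drawing gives it a definite configuration.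

The level is B3LYP-D3(BJ)/def2-SVP in the gas phase, for geometries and harmonic frequencies too; both reaction energies are taken between the separate, relaxed molecules of the two sides, the reactant side's energy being taken off the product side's; throughout this class two molecules become one. This step has an electronic reaction energy of -56.0 kcal/mol; with zero-point energy it stands at -51.8 kcal/mol: a correction of +4.2 kcal/mol. Zero-point energy is what vibrations hold even at absolute zero; two molecules end as one, so free motion has turned into further vibrations, and the product side holds more zero-point energy. Over all 22,029 computed steps in which two molecules become one, whatever their class, none larger than 28 non-hydrogen atoms, the middle one of the corrections is +4.5 kcal/mol; four in five stay between +3.4 kcal/mol and +5.6 kcal/mol; without a class to go by, the estimate is the electronic reaction energy plus 4.5 kcal/mol, give or take 1.1 kcal/mol. That margin comes from the classes counted, most of them cycloadditions, and holds less often outside them. Narrowed to this class (134 counted steps) the median correction is +4.0 kcal/mol and four in five fall between +3.6 kcal/mol and +4.3 kcal/mol; this step lies inside that range. The finer rule puts the reaction energy with zero-point energy of a further step of the class at its electronic reaction energy plus 4.0 kcal/mol, margin 0.4 kcal/mol, that range's farthest reach from its median; what the margin covers is the correction's spread, not the error of a reaction energy. For this step the count of molecules alone leads to -51.5 kcal/mol, the calculation to -51.8 kcal/mol: a gap of 0.3 kcal/mol, inside the count's margin of 1.1 kcal/mol. By the class's median, -56.0 kcal/mol plus 4.0 kcal/mol, the estimate for this step is -52.0 kcal/mol: a gap of 0.2 kcal/mol to the computed -51.8 kcal/mol, inside the class's margin of 0.4 kcal/mol; here the class's rule comes nearer.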